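Here is today's reaction, as drawn: `C/[CH:2]=[N:7]\N.C[N:5](C)[C:9]#N>>C[C@@H:2]([N:7](N)[C:9]#N)[N:5](C)C`. The forecaster thought at once of a concerted four-center group transfer across the C2-N7 double bond. What does the drawing tell you? Partner A is `C/[CH:2]=[N:7]\N`, which bears C2 and N7, and partner B is `C[N:5](C)[C:9]#N`, which bears N5 and C9. Two bonds form, N5-C2 and C9-N7, and N5-C9 breaks, while C2-N7 drops to a single bond. The cyano group ends up on N7 and the dimethylamino group on C2. The amino group stays on N7, and the methyl group stays on C2.

How does somebody reason from here, with nothing but these structures? The forecaster reasoned that N5 should be the nucleophilic end of partner B and add to C2. It reasoned that C9 should be the electrophilic end and pass over to N7. The forecaster judged that adding a single bond across a double bond should be a poor process by orbital topology. It expected three partial bonds in a small ring to cost dearly. The forecaster argued that the substituents should soften this somewhat. The amino group on N7 was thought to help that nitrogen reach toward C9. The forecaster thought the triple bond could absorb electron density at C9. Still, the forecaster concluded that this polar assistance would relieve the four-center geometry only in part, so it expected a hard climb.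

And the transition state? The forecaster reasoned that the overall change should be roughly thermoneutral. A concerted four-center step of that kind should then have a central transition state, sitting midway. The forecaster expected N5-C9 to be stretched substantially from a short starting distance. It expected C9-N7 to be well advanced but still away from its final length.

Now turn to the calculation. What does the path look like? The path runs in one stage, and its saddle point carries a single imaginary frequency of 392i cm-1. Begin with the bond that breaks. The path opens with N5-C9 at 1.33 Å at the reactant end of the path, and the saddle point has N5-C9 at 1.50 Å at the transition state. The forecast of 1.75 Å for N5-C9 was 0.25 Å too long.

Next, the new bond on N7. The optimised structure of the saddle point has C9-N7 at 1.56 Å, and the path ends with C9-N7 at 1.33 Å at the product end of the path. The blind forecast of 1.85 Å for C9-N7 at the transition state was 0.29 Å too long.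

What about the remaining new bond? Here you find N5-C2 at 2.04 Å, and the path ends with N5-C2 at 1.43 Å at the product end of the path. N5-C2 at the transition state, 2.04 Å, is longer than C9-N7, 1.56 Å.

Which motion carries you over the top? N5-C2 makes up 73% of the stretching of the three forming and breaking bonds in the imaginary mode. C9-N7 makes up 19% of the stretching of the three forming and breaking bonds in the imaginary mode, and N5-C9 makes up 8% of the stretching of the three forming and breaking bonds in the imaginary mode.

Lengths give you one view of the saddle point, and a second view needs a definition. Bond orders are Wiberg bond orders in the IAO basis and charges are IAO charges, at B3LYP-D3(BJ)/def2-SVP. The saddle point then shows a bond order of 0.73 for C9-N7 at the transition state, a bond order of 0.83 for N5-C9 and a bond order of 0.43 for N5-C2. The old double bond has a bond order of 1.25 for C2-N7.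

How far has each bond come? C9-N7 stands at 60% of its change in bond order; N5-C2 stands at 41% of its change in bond order; N5-C9 stands at 32% of its change in bond order. C9-N7 is further along than N5-C2 at the transition state, and along the path N5-C9 lags behind C9-N7. On average the three forming and breaking bonds stand at 44% of their change in bond order at the transition state, and the same point has a synchronicity of 0.82 at the transition state. The blind forecast that the transition state would be central holds: the transition state is central.

That leaves the energy. What follows is electronic energy at ωB97M-V/def2-TZVP on geometries from B3LYP-D3(BJ)/def2-SVP in the gas phase wherever nothing else is named, with each barrier counted from the complex of the two partners. What does it take to bring each partner into this shape? Partner A needs 23.9 kcal/mol of electronic energy to distort partner A into its transition-state shape at B3LYP-D3(BJ)/def2-SVP in the gas phase. Partner B needs 34.1 kcal/mol of electronic energy to distort partner B into its transition-state shape at B3LYP-D3(BJ)/def2-SVP in the gas phase. Against that stands an electronic interaction energy of -10.8 kcal/mol between the two distorted partners at the transition state at B3LYP-D3(BJ)/def2-SVP in the gas phase. The 23.9 kcal/mol of electronic energy to distort partner A, the 34.1 kcal/mol of electronic energy to distort partner B and the electronic interaction energy of -10.8 kcal/mol between them add up to the barrier of 47.2 kcal/mol in electronic energy above the separated molecules at B3LYP-D3(BJ)/def2-SVP in the gas phase.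

And the climb from the complex? The calculation arrives at a 60.1 kcal/mol barrier in electronic energy above the complex of the two partners at ωB97M-V/def2-TZVP//B3LYP-D3(BJ)/def2-SVP in the gas phase. The blind forecast of 40.0 kcal/mol for the barrier in electronic energy above the complex of the two partners at ωB97M-V/def2-TZVP//B3LYP-D3(BJ)/def2-SVP in the gas phase was 20.1 kcal/mol too low.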